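The forecaster thought first of the two ends of the step and of how far apart in energy they should lie. Labelled on the reacting atoms, the step runs `COc1ccc(/[CH:5]=[CH:1]/[CH2:2][O:8][C:6](C(Cl)(Cl)Cl)=[NH:9])cc1>>COc1ccc([C@@H:5]([CH:1]=[CH2:2])[NH:9][C:6](C(Cl)(Cl)Cl)=[O:8])cc1`.

The step drawn here, read from left to right, is a [3,3]-sigmatropic rearrangement of an allylic imidate to an amide (the Overman type).

Which atoms take part? On the left, the chain runs from N9 through C6 and O8 to C2, then on through C1 to C5. C5 carries the ring with the para methoxy group, and C6 bears the trichloromethyl group. N9-C5 forms and O8-C2 breaks. C6-O8 rises to a double bond, N9-C6 drops to a single bond, C2-C1 rises to a double bond and C1-C5 drops to a single bond. The transition state in question is the chair, a ring of six reacting atoms.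

What should the two ends do to the path? The forecaster reasoned that a strong carbonyl in place of a weaker carbon-nitrogen double bond should make the step strongly downhill. The transition state should then sit before the midpoint, with the forming bond still long.

What should the aryl ring do? The forecaster assumed that O8-C2 would break somewhat ahead of the making of N9-C5. It reasoned that positive charge would then gather on the allyl fragment, mostly at C5. The forecaster expected the methoxy-bearing ring to spread that charge, which should lower the barrier against a plain allyl substrate. The forecaster pictured a geometry with the nitrogen still distant from C5. The forecaster judged that the trichloromethyl group would make the nitrogen a weaker donor, and that this would work against the ring without moving the barrier much.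

What would all this come to? The forecaster concluded with one value for the barrier and one length for each of the two bonds, and it pictured N9-C5 as the longer of the pair. It concluded that the transition state would be early on the way to the amide.

How high is the barrier? For the energies, the level is ωB97X-D/def2-SVP//B3LYP-D3(BJ)/def2-SVP in the gas phase and the energies are given in electronic energy, unless something else is named; a barrier is counted from the minimum at the reactant end of the path. The calculation gives a barrier in electronic energy above the minimum at the reactant end of the path at ωB97X-D/def2-SVP//B3LYP-D3(BJ)/def2-SVP in the gas phase that comes to 35.8 kcal/mol. The blind forecast of 25.0 kcal/mol for the barrier in electronic energy above the minimum at the reactant end of the path at ωB97X-D/def2-SVP//B3LYP-D3(BJ)/def2-SVP in the gas phase was 10.8 kcal/mol too low. Next comes a -15.1 kcal/mol reaction energy in electronic energy between the minima at the two ends of the path at ωB97X-D/def2-SVP//B3LYP-D3(BJ)/def2-SVP in the gas phase.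

What do the two bonds measure at the saddle point? The optimised structure there has a single imaginary frequency of 316i cm-1. The breaking bond begins with an O8-C2 distance of 1.43 Å at the reactant end of the path. At the saddle point that bond stands with an O8-C2 distance of 2.10 Å at the transition state. The forecast of 2.10 Å for O8-C2 was exactly right, which counts as a hit. The new bond ends with an N9-C5 distance of 1.47 Å at the product end of the path. At the saddle point it has an N9-C5 distance of 2.30 Å at the transition state. The forecast of 2.35 Å for N9-C5 was 0.05 Å too long, which counts as a hit.

Bond orders come next, and charges are IAO charges and bond orders are Wiberg bond orders in the IAO basis, at B3LYP-D3(BJ)/def2-SVP. How far has each bond come? The saddle point shows N9-C5 with a bond order of 0.24 at the transition state and O8-C2 with a bond order of 0.28. Around C6 stand C6-O8 with a bond order of 1.43 and N9-C6 with a bond order of 1.55. Along the three carbons C2, C1 and C5 stand C2-C1 with a bond order of 1.51 and C1-C5 with a bond order of 1.40. For the motion across the saddle point, O8-C2 makes up 58% of the stretching of the two forming and breaking bonds in the imaginary mode, and N9-C5 makes up 42% of the stretching of the two forming and breaking bonds in the imaginary mode. As to the sequence, along the path O8-C2 changes before N9-C5. At the transition state, N9-C5 is less advanced than O8-C2. The path runs in one stage. N9-C5 has made 25% of its change in bond order at the transition state, and O8-C2 has made 69% of its change in bond order. The two forming and breaking bonds have made 47% of their change in bond order on average. The blind forecast that the transition state would be early does not hold: this is a central transition state.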